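The forecaster could see the structures and which bonds change, and could see no energy, no length and no other number from the calculation. The drawing is all that anyone has at this stage: `C=C/[CH:8]=[N+:7](/C)[CH2-:4].CCOC(=O)[C:1]#[CH:2]>>C=C[C@@H:8]1[N:7](C)[CH2:4][CH:2]=[C:1]1C(=O)OCC`. As drawn, from left to right, this step is a 1,3-dipolar cycloaddition of an azomethine ylide to an alkyne. Partner A is `C=C/[CH:8]=[N+:7](\[CH2-:4])C`, which bears C4, N7 and C8, and partner B is `[CH:2]#[C:1]C(=O)OCC`, which bears C1 and C2.

What can be read off without computing anything? In partner A, N7 carries a formal positive charge and a methyl group, C4 is a methylene end with a formal negative charge, and C8 bears a vinyl group. Partner B has C2 as its terminal alkyne carbon, and C1 bears the ester group. Two bonds must form, C8-C1 and C4-C2, and the product ring counts five atoms: C8, N7, C4, C2 and C1.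

The drawing leaves three things open: how close the ends come at the saddle point, how high that point stands, and how much of the change has happened there. The forecaster reasoned that the ester group would make C2 the electrophilic site. It reasoned that C4 should be the more nucleophilic end of the ylide. It expected the vinyl group on C8 to delocalize the charge at that end and add bulk. C4-C2 should therefore be the shorter distance, and C8-C1 should be the longer one. The forecaster judged this ylide a high-energy, highly reactive species with a small frontier-orbital gap to the alkyne. From that it reasoned toward a figure for the barrier. It also reasoned that two strong sigma bonds replacing weak pi bonds would make the step strongly exothermic. Such a step should have an early transition state.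

Before any of this can be tested, a sceptic must ask whether the structure in question is a genuine saddle point. The optimised structure has a single imaginary frequency of 220i cm-1. Which bond carries that motion? Of the stretching of the two forming bonds in the imaginary mode, C8-C1 makes up 5%, and of the stretching of the two forming bonds in the imaginary mode, C4-C2 makes up 95%.

How close do C8 and C1 stand at that point? The computed geometry has C8-C1 measuring 2.84 Å at the transition state. The forecast of 2.60 Å for C8-C1 was 0.24 Å too short. For the remaining forming bond, the same structure has C4-C2 measuring 2.40 Å. The forecast of 2.22 Å for C4-C2 was 0.18 Å too short. A distance needs a yardstick, and the finished bonds supply one, with C8-C1 measuring 1.52 Å at the product end of the path and C4-C2 measuring 1.50 Å.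

What does reaching this geometry cost, and what is paid back? Unless the sentence names something else, read every energy as enthalpy at ωB97M-V/def2-TZVP on geometries from B3LYP-D3(BJ)/def2-SVP in the gas phase and every barrier as measured from the separated molecules. Reshaping the ylide takes 2.9 kcal/mol of electronic energy to distort partner A into its transition-state shape at B3LYP-D3(BJ)/def2-SVP in the gas phase. Reshaping the alkyne takes 3.8 kcal/mol of electronic energy to distort partner B into its transition-state shape at B3LYP-D3(BJ)/def2-SVP in the gas phase. Against these costs stands an electronic interaction energy of -16.9 kcal/mol between the two distorted partners at the transition state at B3LYP-D3(BJ)/def2-SVP in the gas phase.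

Then comes the height itself, and two starting points need keeping apart. The calculation gives a barrier of 1.9 kcal/mol in enthalpy above the complex of the two partners at ωB97M-V/def2-TZVP//B3LYP-D3(BJ)/def2-SVP in the gas phase. The other starting point yields a barrier of -4.7 kcal/mol in enthalpy above the separated molecules at ωB97M-V/def2-TZVP//B3LYP-D3(BJ)/def2-SVP in the gas phase. The blind forecast of 9.0 kcal/mol for the barrier in enthalpy above the separated molecules at ωB97M-V/def2-TZVP//B3LYP-D3(BJ)/def2-SVP in the gas phase was 13.7 kcal/mol too high. The separated molecules first bind to a complex that lies 6.6 kcal/mol below them; the saddle point lies above that complex and below the separated molecules: hence the minus sign.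

What does the whole step release? Between its two sides stands a reaction energy of -85.0 kcal/mol in enthalpy between the separate, relaxed molecules of the two sides at ωB97M-V/def2-TZVP//B3LYP-D3(BJ)/def2-SVP in the gas phase.

That leaves the last open question: how much of the change has happened at the saddle point? Charges are IAO charges and bond orders are Wiberg bond orders in the IAO basis, at B3LYP-D3(BJ)/def2-SVP. The new bonds appear as C8-C1 with a bond order of 0.08 at the transition state and C4-C2 with a bond order of 0.23. The bonds of the old frameworks appear as C8-N7 with a bond order of 1.33, N7-C4 with a bond order of 1.33 and C1-C2 with a bond order of 2.61. Has charge crossed between the partners by this point? In the calculation, partner A has given up 0.22 e of charge at the transition state, and partner B has taken up 0.22 e of charge at the transition state. Progress along each forming bond needs its own count: C8-C1 stands at 6% of its change in bond order at the transition state, and C4-C2 stands at 17% of its change in bond order. On average the two forming bonds stand at 12% of their change in bond order. The blind forecast that the transition state would be early holds: the transition state is early.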